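In `[CH:3]#[N+:1][CH2-:6].C/[CH:7]=[CH:8]/C=O>>C[C@@H:7]1[CH2:6][N:1]=[CH:3][C@H:8]1C=O`, two bonds have to be made, C3-C8 and C6-C7, and the drawing shows no bond that breaks outright.

The step drawn here, read from left to right, is a 1,3-dipolar cycloaddition of a nitrile ylide to an alkene.

Take the three-atom partner first. The nitrile ylide is `[CH:3]#[N+:1][CH2-:6]`, a chain of three heavy atoms: C3, N1 and C6. C3 stands at one end. It carries one hydrogen and is joined to N1 by a triple bond. N1 stands in the middle and bears the positive formal charge. C6 is a methylene end and bears the negative formal charge. The chain carries no other group: hydrogens are all that sit on its two carbon ends.

The alkene is `C/[CH:7]=[CH:8]/C=O`, drawn trans across the double bond between C7 and C8. C7 bears a methyl group. C8 bears an aldehyde group, so the carbonyl carbon stands directly next to the double bond. Each of the two alkene carbons also keeps one hydrogen.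

Now the changes, read from left to right. C3-C8 forms, and this new bond ties the end of the ylide that carries one hydrogen to the alkene carbon with the aldehyde group. C6-C7 forms, and this new bond ties the methylene end of the ylide to the alkene carbon with the methyl group. C8-C7 drops to a single bond.

The product is `C[C@@H:7]1[CH2:6][N:1]=[CH:3][C@H:8]1C=O`. It holds a ring of five atoms. Going round it, the atoms run C7, C6, N1, C3, C8 and back to C7. N1 and C3 are linked by a double bond in this ring, and neither formal charge of the ylide remains in the drawing. C6 is now a ring methylene between N1 and C7. The methyl group stays on C7 and the aldehyde group stays on C8, so the two groups stand on neighbouring ring carbons, and both of these carbons are drawn as stereocentres. The carbonyl of the aldehyde is drawn unchanged from left to right. In the transition state of this step, that carbonyl is turned s-trans to the reacting double bond between C7 and C8.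

Counted from the complex of the two partners, the energies are electronic, at B3LYP-D3(BJ)/def2-SVP in the gas phase; how far a bond has come is measured by the share made of its change in Wiberg bond order from end to end of the path.

7.5 kcal/mol up to the saddle point, -59.0 kcal/mol from end to end of the path.

At the saddle point C3-C8 measures 2.49 Å (bond order 0.18) and C6-C7 measures 2.39 Å (bond order 0.27).

23%: so far, on the mean, the two forming bonds have come at the saddle point; over 166 steps of the class, computed alike, the median is 23%, and the middle eight tenths run from 17% to 27%: this step lies inside that span.

Halved at the median of their reaction energies, -61.9 kcal/mol, these steps show a median of 22% at the saddle points of the more downhill half and of 24% in the other half: in this class the bonds have come less far at the saddle points of the more downhill steps; this step is of the less downhill half.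

Three classes computed alike, in the order of their median reaction energies, each with that median and with the median of how far the bonds have come at its saddle points: this step's own class, 166 steps: -61.9 kcal/mol, 23%; 45 steps of the kind a 1,3-dipolar cycloaddition of an azimine to an alkene: -26.9 kcal/mol, 39%; 44 steps of the kind a loss of carbon dioxide from a 1,3,4-oxathiazol-2-one to a nitrile sulfide: +8.6 kcal/mol, 62%.

A next step of this step's class has 6 points to allow for around the class's median: eight of ten or more of its steps keep within that; less far the more downhill that next step is. For steps of this kind the more reliable ωB97M-V/def2-TZVP puts the reaction energy about 8 kcal/mol lower than B3LYP-D3(BJ)/def2-SVP does, which would make it about -67 kcal/mol for this step. At ωB97M-V/def2-TZVP the median reaction energy for this step's class would be about -70 kcal/mol in place of -61.9 kcal/mol. At ωB97M-V/def2-TZVP the median reaction energy for the loss of carbon dioxide from a 1,3,4-oxathiazol-2-one to a nitrile sulfide would be about +18 kcal/mol in place of +8.6 kcal/mol.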